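`FC(F)c1cccc[n:2]1.[CH2:6]1[O:7][O:4]1`

Look at the left side of the board. The pyridine ring carries a difluoromethyl group on the carbon next to N2, and its partner is a three-membered ring of C6, O7 and O4 with two hydrogens on C6. We write the step out in full: `FC(F)c1cccc[n:2]1.[CH2:6]1[O:7][O:4]1>>FC(F)c1cccc[n+:2]1[O-:7].[CH2:6]=[O:4]`. The step drawn here, read from left to right, is an oxidation of a pyridine at nitrogen to its N-oxide by a dioxirane. Reading the drawing, N2-O7 forms, O7-O4 breaks, O7-C6 breaks and O4-C6 rises to a double bond.

What should that cost us? The forecaster reasoned that the group next to N2 would lower the energy of the nitrogen lone pair and make N2 a poorer nucleophile than in a plain pyridine. It reasoned that the unsubstituted dioxirane should still give up its oxygen very easily. The forecaster expected a barrier somewhat above a plain pyridine's. It reasoned that trading a peroxide ring for a strong carbon-oxygen double bond and a nitrogen-oxygen dative bond should make the step strongly downhill.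

Now we need a convention before any number goes up: unless something else is named, an energy here is an electronic energy at ωB97M-V/def2-TZVP on geometries from B3LYP-D3(BJ)/def2-SVP in the gas phase and a barrier is counted from the separated molecules. How high is the climb? The calculation finds a barrier of 22.9 kcal/mol at ωB97M-V/def2-TZVP//B3LYP-D3(BJ)/def2-SVP in the gas phase, in electronic energy, above the separated molecules. The blind forecast of 15.0 kcal/mol for the barrier in electronic energy above the separated molecules at ωB97M-V/def2-TZVP//B3LYP-D3(BJ)/def2-SVP in the gas phase turned out 7.9 kcal/mol too low.

Now we move the zero. The two partners also sit together in a complex at the reactant end of the path, and that minimum is a starting point of its own. From there we write a barrier of 27.7 kcal/mol at ωB97M-V/def2-TZVP//B3LYP-D3(BJ)/def2-SVP in the gas phase, in electronic energy, above the complex of the two partners. The same two zeros can also be compared on the geometry's own method. Counted from the complex of the two partners the barrier in electronic energy at B3LYP-D3(BJ)/def2-SVP in the gas phase is 8.1 kcal/mol higher than counted from the separated molecules. The depth of the complex is no sharp number here: in a double-zeta basis close partners borrow each other's basis functions, and that lowers both the complex and the transition state by a few kcal/mol against the separated molecules.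

Next we leave every structure in place and change only the method. With the saddle point and the minima on both sides kept as optimised at B3LYP-D3(BJ)/def2-SVP, the barrier in electronic energy above the separated molecules in the gas phase comes to 11.4 kcal/mol at B3LYP-D3(BJ)/def2-SVP, 15.3 kcal/mol at B3LYP/6-31G(d), 11.4 kcal/mol at B3LYP-D3(BJ)/6-31G(d) and 22.9 kcal/mol at ωB97M-V/def2-TZVP. Two of those entries we can set against the geometry's own method. Set against B3LYP-D3(BJ)/def2-SVP, B3LYP/6-31G(d)//B3LYP-D3(BJ)/def2-SVP raises the barrier, counted from the separated molecules, by 3.9 kcal/mol; both barriers are in electronic energy in the gas phase. Set against B3LYP-D3(BJ)/def2-SVP, B3LYP-D3(BJ)/6-31G(d)//B3LYP-D3(BJ)/def2-SVP moves the barrier, counted from the separated molecules, by 0.0 kcal/mol: the two values count as about the same; both barriers are in electronic energy in the gas phase.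

Last come the continuum solvents, taken on that same method, with two models for each solvent. Going from the gas phase to a conductor-like polarizable continuum model of acetonitrile at B3LYP-D3(BJ)/def2-SVP, in electronic energy, lowers the barrier, counted from the separated molecules, by 7.8 kcal/mol; going from the gas phase to the SMD (solvation model based on density) continuum model of acetonitrile at B3LYP-D3(BJ)/def2-SVP, in electronic energy, lowers the barrier, counted from the separated molecules, by 5.7 kcal/mol. The second solvent gets the same pair of models. Going from the gas phase to a conductor-like polarizable continuum model of toluene at B3LYP-D3(BJ)/def2-SVP, in electronic energy, lowers the barrier, counted from the separated molecules, by 3.9 kcal/mol; going from the gas phase to the SMD (solvation model based on density) continuum model of toluene at B3LYP-D3(BJ)/def2-SVP, in electronic energy, lowers the barrier, counted from the separated molecules, by 2.9 kcal/mol.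

Where does the step lead? The path ends with a -28.4 kcal/mol reaction energy at ωB97M-V/def2-TZVP//B3LYP-D3(BJ)/def2-SVP in the gas phase, in electronic energy, between the minima at the two ends of the path. We also have a -34.6 kcal/mol reaction energy at B3LYP-D3(BJ)/def2-SVP in the gas phase, in electronic energy, between the minima at the two ends of the path. The calculation adds a -26.0 kcal/mol reaction energy at ωB97M-V/def2-TZVP//B3LYP-D3(BJ)/def2-SVP in the gas phase, in electronic energy, between the separate, relaxed molecules of the two sides. The blind forecast of -52.0 kcal/mol for the reaction energy in electronic energy between the separate, relaxed molecules of the two sides at ωB97M-V/def2-TZVP//B3LYP-D3(BJ)/def2-SVP in the gas phase turned out 26.0 kcal/mol too low.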